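Which bonds change in `CC[C:4](C)=[N+:1]=[N-:7].COC[C:2]#[CH:5]>>CC[C@@:4]1(C)[N:1]=[N:7][C:2](COC)=[CH:5]1`, and how high is the barrier of this step?

The ring of atoms in which the bonds change has five members at the transition state: C4, N1 and N7 come from the diazo compound, C2 and C5 from the alkyne. The diazo compound `CC[C:4](C)=[N+:1]=[N-:7]` has C4 as its carbon end. C4 carries a methyl group and an ethyl group and is doubly bonded to N1. N1 bears the formal positive charge and is doubly bonded to the terminal N7, which bears the formal negative charge. The alkyne `[CH:5]#[C:2]COC` holds a triple bond between C5, the terminal carbon with its hydrogen, and C2, which carries the methoxymethyl group.

The labels pair the ends of these two units: C4 meets C5, and N7 meets C2. Two new bonds join the partners: C4-C5 forms and N7-C2 forms, both in the same step. C4-N1 drops to a single bond. C5-C2 drops to a double bond. N1-N7 is drawn as a double bond on both sides of the arrow. No hydrogen moves, and the ethyl, methyl and methoxymethyl groups stay on the atoms that carried them.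

The product `CC[C@:4]1(C)[CH:5]=[C:2](COC)[N:7]=[N:1]1` is neutral at every atom, with the formal charges on N1 and N7 gone. Its ring runs from C4 through N1, N7 and C2 to C5 and back to C4. C4 now has four different neighbours, the methyl group, the ethyl group, N1 and C5, so it is a stereocentre. C2 bears the methoxymethyl group next to N7, and C5 keeps its hydrogen next to C4.

Each number in a solvent rests on single points at the gas-phase geometries, in electronic energy at B3LYP-D3(BJ)/def2-SVP, and is set against the gas phase; the barrier is counted from the complex of the two partners; up to 0.5 kcal/mol counts as about the same. For the passage through the five-atom ring the calculation finds a barrier of 11.6 kcal/mol in the gas phase. The conductor-like model raises the barrier by 0.1 kcal/mol in acetonitrile and raises it by 0.1 kcal/mol in toluene: both count as about the same as in the gas phase. SMD leaves the barrier unchanged to the tenth of a kcal/mol in acetonitrile and raises it by 0.1 kcal/mol in toluene: both count as about the same as in the gas phase. Which of the two continuum models is used, the conductor-like one or SMD, moves the barrier by no more than 0.5 kcal/mol for either solvent. Charges are IAO charges. The labelled atoms are, as drawn, C4, N1 and N7 of the diazo compound and C2 and C5 of the alkyne; at them C4-C5 and N7-C2 form, C4-N1 drops to a single bond and C5-C2 drops to a double bond. The labelled atoms bear about as much charge, whatever its sign, at the transition state as at the reactant end of the path. Take 100 steps computed alike whose labelled atoms bear about as much charge, signs aside, at the transition state: acetonitrile in the conductor-like model lowers the barrier in 55 of them, leaves it about the same in 33 and raises it in 12; this step is among the 33 with about the same barrier; in SMD acetonitrile leaves this step's barrier about the same.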